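`O=[C:3]([CH:7]=[N+:4]=[N-:6])[CH2:9]Cc1ccccc1Cl>>[N:6]#[N:4].O=[C:3]=[CH:7][CH2:9]Cc1ccccc1Cl`

`O=[C:3]([CH:7]=[N+:4]=[N-:6])[CH2:9]CF>>[N:6]#[N:4].O=[C:3]=[CH:7][CH2:9]CF`

The two reactions shown share their class: either one, taken from left to right as drawn, is a Wolff rearrangement.

The single change between the two structures is one group: the 2-chlorophenyl member carries a 2-chlorophenyl ring where the fluoro member carries a fluorine atom. On the left-hand side of each reaction stands one molecule, a diazo ketone. Its carbonyl carbon C3 is bonded to C9 and to C7, and C7 carries the two-nitrogen unit through a double bond to N4. On the right-hand side stand two molecules, a ketene and a molecule of nitrogen. The bond changes are the same in both reactions. C9-C3 breaks and C7-N4 breaks. C9-C7 is a new bond, and C3-C7 rises to a double bond, giving the ketene its chain of oxygen, C3, C7 and C9. N4 and N6 stand apart as the nitrogen molecule, with a triple bond between them. The changed group stands on the unlabelled methylene carbon attached to C9, on both sides of either reaction. One carbon therefore lies between the group and C9, and the group is on no atom whose bonds change and next to none.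

Right-hand side less left-hand side, taken between the separate, relaxed molecules of the two sides: that is either member's reaction energy; the same structures, those optimised at B3LYP-D3(BJ)/def2-SVP, are used at both levels; neither the kind of energy nor the medium changes: each number is an electronic reaction energy in the gas phase; which member has the lower, that is the more negative, reaction energy is said only for differences above 1.0 kcal/mol.

At M06-2X/def2-TZVP, -30.2 kcal/mol is computed as the reaction energy of the 2-chlorophenyl member, -32.2 kcal/mol as that of the fluoro member; the fluoro member's reaction energy is the lower of the two, by 2.0 kcal/mol.

At ωB97M-V/def2-TZVP the reaction energy of the 2-chlorophenyl member is -31.6 kcal/mol and that of the fluoro member -33.5 kcal/mol; the difference comes to 1.9 kcal/mol, and the lower value belongs to the fluoro member.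

Run the fluoro member's reaction forwards and the 2-chlorophenyl member's backwards, on paper: the energy of that exchange is the fluoro member's reaction energy less the 2-chlorophenyl member's.

From M06-2X/def2-TZVP to ωB97M-V/def2-TZVP, -1.4 kcal/mol is the shift of the 2-chlorophenyl member's reaction energy and -1.3 kcal/mol that of the fluoro member's; that takes the difference from -2.0 kcal/mol to -1.9 kcal/mol: a change of 0.1 kcal/mol.

For this class the count runs over 135 pairs, which draw on 108 reactions: 0.1 kcal/mol is the median size of a difference's change, 1.4 kcal/mol that of a reaction energy's shift; in eight pairs out of ten the change is 0.2 kcal/mol or less; 76 pairs can be ranked at M06-2X/def2-TZVP, and at ωB97M-V/def2-TZVP the ranking is unchanged in 73, reversed in none and lost, as too close, in 3; this pair is part of that count.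

On a further pair from this class, take the difference at ωB97M-V/def2-TZVP to be its value at M06-2X/def2-TZVP: within 0.2 kcal/mol of that value eight times out of ten; of the 76 ranked pairs the ranking survives in 73; the 0.1 kcal/mol of a difference compares with 1.4 kcal/mol for a reaction energy on its own: at least double; the counts compare one setting with the other and give no verdict on either level.

This pair: a change of 0.1 kcal/mol in the difference, within the 0.2 kcal/mol that covers eight pairs in ten; the ranking is the same both times: the fluoro member lies lower at M06-2X/def2-TZVP and at ωB97M-V/def2-TZVP.

How often such an estimate holds was counted on some computed cases of the class; for further cases it may hold less often.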